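`FC(F)[CH2:9][OH:3].Fc1c(F)c(F)c([C:1](C(F)F)=[O:5])c(F)c1F`

One group changes between these two ketones: C1 carries pentafluorophenyl in `[O:5]=[C:1](c1c(F)c(F)c(F)c(F)c1F)C(F)F` and 2-furyl in `[O:5]=[C:1](c1ccco1)C(F)F`. The other group on C1, the difluoromethyl group, stays, and so does the alcohol partner, `OCC(F)F`. The reaction as drawn for the pentafluorophenyl member is `FC(F)[CH2:9][OH:3].Fc1c(F)c(F)c([C:1](C(F)F)=[O:5])c(F)c1F>>FC(F)[CH:9]=[O:3].Fc1c(F)c(F)c([C@H:1](C(F)F)[OH:5])c(F)c1F`, and for the 2-furyl member it is `FC(F)[CH2:9][OH:3].FC(F)[C:1](c1ccco1)=[O:5]>>FC(F)[CH:9]=[O:3].FC(F)[C@@H:1](c1ccco1)[OH:5]`. Reading the labels, H9 moves from C9 to C1 and H3 moves from O3 to O5: H9-C1 and H3-O5 form, while H9-C9 and O3-H3 break. C9-O3 rises to a double bond, and C1-O5 drops to a single bond. The changed group sits directly on C1, an atom that gains a bond.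

That leaves some plain questions. How high is the barrier with each group? Does the hydrogen arriving at C1 keep pace with the hydrogen arriving at O5? Where does the step end?

Here the level is ωB97M-V/def2-TZVP//B3LYP-D3(BJ)/def2-SVP in the gas phase, energies are told in electronic energy and a barrier is measured from the separated molecules, save where something else is named. In the calculation, going from the pentafluorophenyl member to the 2-furyl member raises the barrier in electronic energy above the separated molecules at ωB97M-V/def2-TZVP//B3LYP-D3(BJ)/def2-SVP in the gas phase by 3.7 kcal/mol, from 31.1 kcal/mol to 34.8 kcal/mol.

Now the two transition states, bond by bond. By bond order is meant the Wiberg bond order in the IAO basis, by charge the IAO charge, at B3LYP-D3(BJ)/def2-SVP. The group stands on C1. The pair to ask about is H9-C1 and H9-C9, the hydrogen in transit to that carbon. At the transition state of the 2-furyl member, H9-C9 and H9-C1 are about equally far along. Then comes the hydrogen passing between the two oxygens, and H3-O5 and O3-H3 are about equally far along at the transition state of the 2-furyl member. Turning to the pentafluorophenyl member, H9-C1, H3-O5, H9-C9 and O3-H3 are about equally far along at the transition state of the pentafluorophenyl member.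

How evenly do the bonds change over the whole step? The synchronicity at the transition state of the pentafluorophenyl member, 0.98, is larger than that at the transition state of the 2-furyl member, 0.92. And where along the path do the two saddle points stand? The transition state is central in both members. Set side by side, the two members are about the same in the mean share of their change in bond order that the four forming and breaking bonds have made, the charge on H9, the charge on C9, the charge on H3, the charge on C1 and the charge on O5, all at the transition state.

O3 ends as the carbonyl oxygen of the aldehyde `[O:3]=[CH:9]C(F)F`. On the way there, the pentafluorophenyl member has a charge of -0.45 e on O3 at the transition state of the pentafluorophenyl member, and the 2-furyl member has a charge of -0.47 e on O3 at the transition state of the 2-furyl member.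

As for the end of the step, the computed energies of the separated products put it this way: the reaction energy in electronic energy between the separate, relaxed molecules of the two sides at ωB97M-V/def2-TZVP//B3LYP-D3(BJ)/def2-SVP in the gas phase for the pentafluorophenyl member, -0.1 kcal/mol, is lower than that for the 2-furyl member, 7.3 kcal/mol. Last comes the pair of barriers from the level of the geometries: the barrier in electronic energy above the separated molecules at B3LYP-D3(BJ)/def2-SVP in the gas phase for the 2-furyl member, 24.4 kcal/mol, is higher than that for the pentafluorophenyl member, 20.4 kcal/mol.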